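In `CC[C@H:5](C(C)C)[C:7](=O)[CH:6]=[N+:2]=[N-:9]>>CC[C@H:5](C(C)C)[CH:6]=[C:7]=O.[N:2]#[N:9]`, the carbonyl carbon C7 stands between the diazo carbon C6 and the stereocentre C5. As drawn, from left to right, this step is a Wolff rearrangement. The reactant is an open-chain diazo ketone: C6 bears one hydrogen and the terminal diazo unit, in which N2 carries the formal positive charge and N9 the formal negative charge. C5 bears one hydrogen, an ethyl group and an isopropyl group, and its fourth bond goes to C7. C7 holds the ketone oxygen by a double bond. In the step, C6-N2 breaks, and N2 and N9 leave as dinitrogen, where N2-N9 is a triple bond in place of the double bond of the diazo unit. C5-C7 breaks and C5-C6 forms: C5, with its ethyl and isopropyl groups, passes from C7 to C6. C7-C6, a single bond in the reactant, rises to a double bond. The organic product is a ketene: C7 is bonded to oxygen and to C6 by two double bonds, and C6 bears one hydrogen and C5. The products carry no formal charges. All barriers rest on electronic energies from B3LYP-D3(BJ)/def2-SVP; the geometries are those optimised in the gas phase, and a solvent model enters by single-point energies on them; as its zero a barrier has the reactant at its lowest located minimum. In a conductor-like polarizable continuum model of acetonitrile this step's barrier is 41.4 kcal/mol; in the SMD (solvation model based on density) continuum model of acetonitrile it is 42.0 kcal/mol: a change of +0.6 kcal/mol. Across the 110 steps counted in this class, this change of model moves the barrier by +0.6 kcal/mol in the median; +0.3 kcal/mol to +0.8 kcal/mol covers eight of ten steps; this step, itself counted, lies within that span. If a further step of this class is in question, the class's rule gives that step's barrier in the SMD model of acetonitrile as the one in the conductor-like model of acetonitrile plus 0.6 kcal/mol, the margin being 0.3 kcal/mol, the span's greatest distance from the median; the margin takes up the spread of the shift: how near a continuum model comes to a real solvent is another matter. Put to this step, the rule gives 41.4 kcal/mol plus 0.6 kcal/mol, or 42.0 kcal/mol: to the tenth the barrier computed in the SMD model of acetonitrile; without the 0.6 kcal/mol of the rule the gap is 0.6 kcal/mol. On the same geometries the more reliable ωB97M-V/def2-TZVP puts this step's gas-phase barrier 10.2 kcal/mol lower than B3LYP-D3(BJ)/def2-SVP does.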